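How high is the barrier of the step `c1ccc([C:5]#[N+:3][N-:4][CH:2]=[CH2:7])nc1>>c1ccc([C:5]2=[N:3][N:4]=[CH:2][CH2:7]2)nc1`, and where on the path does its transition state lie?

The step drawn here, read from left to right, is a 1,5-electrocyclisation of an N-vinyl nitrile imine.

Start from the drawing. C5 carries the pyridine ring and is drawn with a triple bond to N3, which bears the formal plus charge. N3 is joined to N4, which bears the formal minus charge, and N4 carries the vinyl group, with C2 as its inner carbon and C7 as its methylene end. The product holds a five-membered ring. Its atoms are C5, N3, N4, C2 and C7, so the one new bond is C5-C7, and no bond breaks. The drawing changes along the chain as well: N4-C2 rises to a double bond, C2-C7 drops to a single bond, and C5-N3 is drawn triple on the left and double on the right.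

Two questions are open. How far has C5-C7 come at the transition state, and does charge move onto or off the two carbons that join?

By bond order is meant the Wiberg bond order in the IAO basis, by charge the IAO charge, at B3LYP-D3(BJ)/def2-SVP. The saddle point has C5-C7 at 2.37 Å at the transition state, against C5-C7 at 1.50 Å at the product end of the path. C5-C7 has made 26% of its change in bond order at the transition state, and the optimised structure shows a C5-C7 bond order of 0.31. The bonds along the chain stand at an N4-C2 bond order of 1.33, a C2-C7 bond order of 1.58 and a C5-N3 bond order of 2.02. N4-N3, drawn single on both sides, has an N4-N3 bond order of 1.35.

For the carbon bearing the pyridine ring, the calculation has a charge of 0.05 e on C5 at the reactant end of the path beside a charge of 0.07 e on C5 at the transition state. The methylene end carries a charge of -0.36 e on C7 at the reactant end of the path and then a charge of -0.35 e on C7 at the transition state.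

Where does this place the saddle point between reactant and product? The transition state is early, and the path runs in one stage.

Now the height. The level is ωB97M-V/def2-TZVP//B3LYP-D3(BJ)/def2-SVP in the gas phase and the energies are given in electronic energy, unless something else is named; a barrier is counted from the minimum at the reactant end of the path. The barrier in electronic energy above the minimum at the reactant end of the path in the gas phase, always with the saddle point and the minima on both sides as optimised at B3LYP-D3(BJ)/def2-SVP, comes to 18.1 kcal/mol at B3LYP-D3(BJ)/def2-SVP, 17.6 kcal/mol at M06-2X/6-311+G(d,p), 18.0 kcal/mol at PBE0-D3(BJ)/def2-SVP, 17.7 kcal/mol at ωB97X-D/def2-SVP and 14.2 kcal/mol at ωB97M-V/def2-TZVP.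

Does a continuum medium of acetonitrile or toluene move this barrier? Going from the gas phase to the SMD (solvation model based on density) continuum model of acetonitrile at B3LYP-D3(BJ)/def2-SVP, in electronic energy, moves the barrier, counted from the reactant at its lowest located minimum, by 0.0 kcal/mol, which counts as about the same. Going from the gas phase to the SMD (solvation model based on density) continuum model of toluene at B3LYP-D3(BJ)/def2-SVP, in electronic energy, moves the barrier, counted from the reactant at its lowest located minimum, by 0.3 kcal/mol, which counts as about the same.

Where does the step end? The closed ring comes out at a reaction energy of -53.0 kcal/mol in electronic energy between the minima at the two ends of the path at ωB97M-V/def2-TZVP//B3LYP-D3(BJ)/def2-SVP in the gas phase.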